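On seeing the structures, the forecaster thought of a dipole closing onto a triple bond. The reaction is `COC(=O)[C:1](C)=[N+:2]=[N-:8].Cl[C:4]#[CH:7]>>COC(=O)[C@:1]1(C)[N:2]=[N:8][CH:7]=[C:4]1Cl`, and partner A is `COC(=O)[C:1](C)=[N+:2]=[N-:8]`, which bears C1, N2 and N8, and partner B is `[CH:7]#[C:4]Cl`, which bears C4 and C7. As drawn, C1 carries a methyl group and an ester group, C4 carries the chlorine, and C7 carries a hydrogen. Two new bonds are needed, from C1 to C4 and from N8 to C7, and the product as drawn is a five-membered ring.

What did the forecaster make of the two ends? The forecaster reasoned that the methyl group pushes electron density toward C1 while the ester group pulls it away, so that C1 would remain the nucleophilic end of partner A. It reasoned that the chlorine polarises the triple bond, so that C4 should be the electrophilic carbon of partner B. The contact between C1 and C4 was therefore expected to be the stronger one and its distance the shorter one. The forecaster judged N8 to be a weak nucleophile, and it expected the contact between N8 and C7 to be clearly longer at the saddle point. For the barrier, the forecaster argued that the ester group stabilises partner A, and that partner B would be an ordinary rather than an eager partner. It assumed that the entropy of bringing the partners close would already be paid in the complex. The geometry of the saddle point was expected to stand midway between the two ends of the path, so the guess was central.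

What has to be known before anything else is the geometry. How far apart are the two carbons at the saddle point? The optimised structure has C1-C4 at 2.27 Å at the transition state, and the forecast of 2.28 Å for C1-C4 is 0.01 Å longer than the calculated value and counts as a hit. And the other contact? There the same structure shows N8-C7 at 2.26 Å; the forecast of 2.48 Å for N8-C7 is 0.22 Å longer than the calculated value. For scale, the closed ring has C1-C4 at 1.50 Å at the product end of the path and N8-C7 at 1.42 Å.

A distance alone does not tell how much bonding is present, and a second measure is needed. In what comes next, by bond order is meant the Wiberg bond order in the IAO basis, by charge the IAO charge, at B3LYP-D3(BJ)/def2-SVP. On that measure C1-C4 stands at 28% of its change in bond order at the transition state, and N8-C7 stands at 25% of its change in bond order. Is charge moved between the partners at this point? In the calculation, partner A has given up 0.12 e of charge at the transition state. Where on the path does all this place the saddle point? The blind forecast that the transition state would be central does not hold: the saddle point is early.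

The height remains to be asked, and a height needs a convention: energies are given in free energy (harmonic, 1 atm) at ωB97M-V/def2-TZVP//B3LYP-D3(BJ)/def2-SVP in the gas phase, unless something else is named, and a barrier is counted from the complex of the two partners. Between its ends the path has a reaction energy of -42.0 kcal/mol in free energy (harmonic, 1 atm) between the minima at the two ends of the path at ωB97M-V/def2-TZVP//B3LYP-D3(BJ)/def2-SVP in the gas phase. The climb to the saddle point comes out as a barrier of 25.4 kcal/mol in free energy (harmonic, 1 atm) above the complex of the two partners at ωB97M-V/def2-TZVP//B3LYP-D3(BJ)/def2-SVP in the gas phase. On this quantity, the blind forecast of 23.0 kcal/mol for the barrier in free energy (harmonic, 1 atm) above the complex of the two partners at ωB97M-V/def2-TZVP//B3LYP-D3(BJ)/def2-SVP in the gas phase lies 2.4 kcal/mol under the calculated value.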